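`C[C:8]#[N+:1][C-:6](C1CC1)[C:3](C)=[O:2]>>C[c:8]1[n:1][c:6](C2CC2)[c:3](C)[o:2]1`

`C[C:8]#[N+:1][C-:6](C)[C:3](C)=[O:2]>>C[c:8]1[n:1][c:6](C)[c:3](C)[o:2]1`

Each of the two reactions drawn here, read from left to right, is a ring closure of a C-acyl nitrile ylide to an oxazole.

In both reactions the same open chain of atoms reacts, running from C8 through N1, C6 and C3 to O2. In the cyclopropyl member and the methyl member alike, the reactant carries a methyl group on C8, and C8 is triply bonded to N1, which bears a formal positive charge. C6 bears the formal negative charge and is singly bonded to N1 and to C3. C3 holds a second methyl group and a double bond to O2. The two ends of the chain meet: C8-O2 forms as the one new bond and closes the ring. No pair of bonded atoms comes apart. C8-N1 drops from a triple to a double bond, C3-O2 drops to a single bond, and C6-C3 rises to a double bond, while the formal charges disappear. The one group that differs stands on C6: a cyclopropyl group in the cyclopropyl member, a methyl group in the methyl member. C6 is an end of C6-C3 and lies one atom away from each end of C8-O2, through N1 on one side and through C3 on the other. Each product is an oxazole, a five-membered ring of three carbons, one nitrogen and one oxygen, with three substituents on its carbons.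

The barriers are given in electronic energy, all of them at B3LYP-D3(BJ)/def2-SVP; both media use one set of geometries, optimised in the gas phase; either member's barrier starts from the reactant at its lowest located minimum; no lower barrier is named where the two lie within 1.0 kcal/mol.

In the gas phase the barrier is 3.7 kcal/mol for the cyclopropyl member and 2.1 kcal/mol for the methyl member; the gap is 1.6 kcal/mol, and the lower barrier is the methyl member's.

The cyclopropyl member comes to a barrier of 4.9 kcal/mol in a conductor-like polarizable continuum model of acetonitrile, the methyl member to one of 3.6 kcal/mol: the methyl member has the lower barrier, by 1.3 kcal/mol.

The cyclopropyl member's barrier moves by +1.2 kcal/mol from the gas phase to the conductor-like model of acetonitrile, the methyl member's by +1.5 kcal/mol; the gap, the methyl member's barrier less the cyclopropyl member's, goes from -1.6 kcal/mol to -1.3 kcal/mol: a move of 0.3 kcal/mol.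

Across 39 counted pairs of 40 reactions in this class, a single barrier moves by a median of 1.4 kcal/mol, the gap of a pair by a median of 0.5 kcal/mol, signs left aside; eight of ten gaps stay within 1.1 kcal/mol; counted over the 22 pairs whose gap is called in the gas phase: the same order in the conductor-like model of acetonitrile in 14, the other order in none, too close to call in 8; the count takes in this pair too.

If a further pair of this class is in question, what the gap is in the gas phase serves as the estimate in the conductor-like model of acetonitrile, and eight of ten stay within 1.1 kcal/mol of that; the barriers themselves move at least twice as far: 1.4 kcal/mol in the median against 0.5 kcal/mol; these numbers leave aside how near the continuum model comes to the truth.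

This pair's gap moves by 0.3 kcal/mol, within the allowance of 1.1 kcal/mol; the methyl member has the lower barrier in the gas phase and in the conductor-like model of acetonitrile alike: the order holds.

How often such an estimate holds was counted on some computed cases of the class; for further cases it may hold less often.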